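Exam question: for the reaction `N[C:3](N)=[NH:9].C[NH:6][CH2:8]C>>C/[N:6]=[CH:8]/C.N[CH:3](N)[NH2:9]`, how high is the barrier at each level of theory available, and how far does each value lie from the value at the level of the geometry?

Two bonds must form, C3-H8 and N9-H6, and two must break, H8-C8 and H6-N6. In the amine `C[CH2:8][NH:6]C`, H6 sits on N6 and H8 on the neighbouring C8, which also carries a methyl group. In `[NH:9]=[C:3](N)N`, the receiving atoms C3 and N9 are neighbours as well, and C3 also carries two amino groups. H8 passes from C8 to C3, and H6 passes from N6 to N9, in the same step. C8-N6 rises to a double bond, and C3-N9 drops to a single bond. At the saddle point the six reacting atoms C3, H8, C8, N6, H6 and N9 form a ring of six atoms.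

The saddle point and the minima on both sides were optimised at B3LYP-D3(BJ)/def2-SVP, and every other level is a single point on those geometries. Three questions are open. What barrier does each level give? What reaction energy does each level give? How far does each of the other levels stand from the geometry's own?

Energies are given in electronic energy at B3LYP-D3(BJ)/def2-SVP in the gas phase, unless something else is named, and a barrier is counted from the separated molecules. The geometry's own level gives a 40.9 kcal/mol barrier in electronic energy above the separated molecules at B3LYP-D3(BJ)/def2-SVP in the gas phase. The level that shares its basis set yields a 47.6 kcal/mol barrier in electronic energy above the separated molecules at B3LYP/def2-SVP//B3LYP-D3(BJ)/def2-SVP in the gas phase. Two levels share the other basis set, and the first of them yields a 51.3 kcal/mol barrier in electronic energy above the separated molecules at M06-2X/def2-TZVP//B3LYP-D3(BJ)/def2-SVP in the gas phase. The second yields a 52.0 kcal/mol barrier in electronic energy above the separated molecules at ωB97M-V/def2-TZVP//B3LYP-D3(BJ)/def2-SVP in the gas phase.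

Now the reaction energies, for the step that ends in `C/C=N/C` and `NC(N)N`. The geometry's own level assigns it a 14.4 kcal/mol reaction energy in electronic energy between the separate, relaxed molecules of the two sides at B3LYP-D3(BJ)/def2-SVP in the gas phase. The level with the shared basis set assigns it a 14.3 kcal/mol reaction energy in electronic energy between the separate, relaxed molecules of the two sides at B3LYP/def2-SVP//B3LYP-D3(BJ)/def2-SVP in the gas phase. The first of the remaining pair assigns it a 12.9 kcal/mol reaction energy in electronic energy between the separate, relaxed molecules of the two sides at M06-2X/def2-TZVP//B3LYP-D3(BJ)/def2-SVP in the gas phase. The second assigns it a 12.6 kcal/mol reaction energy in electronic energy between the separate, relaxed molecules of the two sides at ωB97M-V/def2-TZVP//B3LYP-D3(BJ)/def2-SVP in the gas phase.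

The shifts in the barrier come in the same order of levels. For the level with the shared basis set, in electronic energy in the gas phase, the change from B3LYP-D3(BJ)/def2-SVP to B3LYP/def2-SVP//B3LYP-D3(BJ)/def2-SVP raises the barrier, counted from the separated molecules, by 6.7 kcal/mol. For the first of the remaining pair, in electronic energy in the gas phase, the change from B3LYP-D3(BJ)/def2-SVP to M06-2X/def2-TZVP//B3LYP-D3(BJ)/def2-SVP raises the barrier, counted from the separated molecules, by 10.4 kcal/mol. For the second, in electronic energy in the gas phase, the change from B3LYP-D3(BJ)/def2-SVP to ωB97M-V/def2-TZVP//B3LYP-D3(BJ)/def2-SVP raises the barrier, counted from the separated molecules, by 11.1 kcal/mol.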